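Study notes on one step: `[CH:8]#[N+:6][CH2-:7].C[C:1](C1CCC1)=[CH2:4]>>C[C@@:1]1(C2CCC2)[CH2:7][N:6]=[CH:8][CH2:4]1`.

The forecaster thought of a reactive dipole meeting a plain alkene. The step drawn here, read from left to right, is a 1,3-dipolar cycloaddition of a nitrile ylide to an alkene. Partner A is `[CH:8]#[N+:6][CH2-:7]`, which bears N6, C7 and C8, and partner B is `[CH2:4]=[C:1](C)C1CCC1`, which bears C1 and C4.

Reading the drawing before anything else: C8 is joined to N6 by a triple bond and carries one hydrogen. N6 bears the formal positive charge. C7 is the methylene end of partner A and bears the formal negative charge. In partner B, C4 is the terminal methylene of the double bond, and C1 carries a methyl group and a cyclobutyl group. The labels fix which atoms pair up: C8 bonds to C4, and C7 bonds to C1. C4-C1 drops to a single bond, and C8-N6 drops to a double bond. The product is a five-membered ring holding one carbon-nitrogen double bond. The cyclobutyl group is a four-membered ring of its own and comes through the step unchanged, as does the methyl group.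

The forecaster judged the alkene to be only weakly activated. It reasoned that the two alkyl groups on C1 would stand in the way of the bond from C7. The barrier should then sit above that of an unsubstituted alkene. The forecaster expected C8-C4 to be the closer contact at the transition state, since C4 would be the open terminal carbon. The groups on C1 should push C7 away and stretch that distance further. The forecaster reasoned that a reactive dipole would reach its transition state early, with both new bonds still well short of formed.

How far apart do the reacting carbons stand at the saddle point? The path has a single stage, and its saddle point has a single imaginary frequency of 411i cm-1. Take the bond at the terminal carbon. The optimised structure has C8-C4 measuring 2.39 Å at the transition state, and the path ends with C8-C4 measuring 1.51 Å at the product end of the path. The blind forecast of 2.20 Å for C8-C4 at the transition state is 0.19 Å shorter than the calculated value. Now the bond at C1, where the saddle point has C7-C1 measuring 2.48 Å, and the path ends with C7-C1 measuring 1.56 Å at the product end of the path. The blind forecast of 2.55 Å for C7-C1 at the transition state is 0.07 Å longer than the calculated value and counts as a hit. Side by side, C7-C1 at the transition state, 2.48 Å, is longer than C8-C4, 2.39 Å. Then the motion along the imaginary mode. C8-C4 makes up 51% of the stretching of the two forming bonds in the imaginary mode, and C7-C1 makes up 49% of the stretching of the two forming bonds in the imaginary mode.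

How much bonding sits in those distances? Bond orders are Wiberg bond orders in the IAO basis and charges are IAO charges, at B3LYP-D3(BJ)/def2-SVP. The two new bonds show a C8-C4 bond order of 0.26 at the transition state and a C7-C1 bond order of 0.24. Two other bonds are worth a line, with a C4-C1 bond order of 1.64 and an N6-C7 bond order of 1.44. As progress, C8-C4 has made 26% of its change in bond order, and C7-C1 has made 24% of its change in bond order. On average the two forming bonds stand at 25% of their change in bond order. At the transition state, C8-C4 and C7-C1 are about equally far along. The blind forecast that the transition state would be early holds: this is an early transition state.

A quick look at the charges, each atom taken at both points of the path. For C8 the calculation has -0.21 e on C8 at the reactant end of the path and -0.11 e on C8 at the transition state. For C7 it has -0.28 e on C7 at the reactant end of the path and -0.24 e on C7 at the transition state. At the alkene end, C4 carries -0.33 e on C4 at the reactant end of the path and -0.30 e on C4 at the transition state. Its neighbour C1 carries 0.03 e on C1 at the reactant end of the path and -0.01 e on C1 at the transition state.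

What does the step cost, and what does it pay back? Here the level is ωB97M-V/def2-TZVP//B3LYP-D3(BJ)/def2-SVP in the gas phase, energies are told in electronic energy and a barrier is measured from the complex of the two partners, save where something else is named. For the step as a whole, the computed figure is a -71.2 kcal/mol reaction energy at ωB97M-V/def2-TZVP//B3LYP-D3(BJ)/def2-SVP in the gas phase, in electronic energy, between the minima at the two ends of the path. Next comes the price of bending each partner into its saddle-point shape: the electronic distortion energy of partner A at B3LYP-D3(BJ)/def2-SVP in the gas phase, 12.0 kcal/mol, is larger than that of partner B, 6.6 kcal/mol. Against that stands an electronic interaction energy of -11.0 kcal/mol between the two distorted partners at the transition state at B3LYP-D3(BJ)/def2-SVP in the gas phase. The 12.0 kcal/mol of electronic energy to distort partner A, the 6.6 kcal/mol of electronic energy to distort partner B and the electronic interaction energy of -11.0 kcal/mol between them add up to the barrier of 7.6 kcal/mol in electronic energy above the separated molecules at B3LYP-D3(BJ)/def2-SVP in the gas phase. For the climb itself, the calculation arrives at a 14.2 kcal/mol barrier at ωB97M-V/def2-TZVP//B3LYP-D3(BJ)/def2-SVP in the gas phase, in electronic energy, above the complex of the two partners. The blind forecast of 9.0 kcal/mol for the barrier in electronic energy above the complex of the two partners at ωB97M-V/def2-TZVP//B3LYP-D3(BJ)/def2-SVP in the gas phase lies 5.2 kcal/mol under the calculated value.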